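A naphthoquinone and a naphthalene are the ring systems of this amide, and a sulfur atom and an amide chain join them: `c1cc2c(C(=O)C=C(C2=[O:1])S[C@@H:2](C)[C:7]([NH:6][c:4]2cccc3ccccc32)=[O:5])cc1`. The quinone ring carries the sulfur on a ring carbon bonded to the carbonyl carbon of O1. That sulfur is bonded to C2, a stereogenic carbon that also bears a methyl group and the carbonyl carbon C7. C7 holds O5 and is bonded to N6, which carries H6 and the naphthalene carbon C4, a ring carbon adjacent to the ring fusion. The moving part is C7-N6, the bond joining the carbonyl carbon to the nitrogen, and every other bond of the skeleton stays as drawn. What happens here is a rotation around the bond from carbon to nitrogen in an N-aryl amide.

The forecaster began from the drawing, placing C4 on the side of O5 and H6 away from it, where that hydrogen could rest near the sulfur or reach toward the quinone oxygen in a weak contact that the rotation had to break, and this added a little to the climb. It reasoned that turning about C7-N6 ended the overlap of the nitrogen lone pair with the carbonyl, and that the aryl group already competed for that pair, which placed the barrier beneath that of alkyl amides. The peri hydrogen of the naphthyl ring, it judged, pushed the ring out of the amide plane and eased that competition, while the sulfur on C2 made the carbonyl carbon more demanding, and both firmed up the partial double bond a little. At the transition state, it supposed, the lone pair could turn toward the ring and win back some conjugation while the nitrogen pyramidalised. With no polar surroundings to favour the charge-separated starting form, it settled on a moderate figure for the gas phase. For the axis it took a bond of partial double character at the start, stretching toward a single bond at the transition state.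

The source of both geometries and energies is OrbMol v2, a neural network potential. The calculation follows the same atoms along the path. C4 and H6 trade places: C4 is on the side of O5 at the outset, H6 at the finish. At the top C4 and H6 straddle the carbonyl plane and lean toward O5. At the outset the dihedral angle O5-C7-N6-H6 is about 170°, at the top 71°, at the finish about 10°; the dihedral angle O5-C7-N6-C4 runs from about 10° at the outset to -66° at the top and to about -175° at the finish. A turn about N6-C4 comes with the motion. C7-N6 goes from 1.36 Å at the outset to 1.43 Å at the top and to 1.36 Å at the finish. On the axis at the transition state the forecaster offered 1.44 Å, which is 0.01 Å too long. C7-O5 is 1.22 Å at the outset, 1.20 Å at the top and 1.22 Å at the finish, and C7-C2 runs from 1.53 Å through 1.51 Å at the top to 1.52 Å. The total of the bond angles around N6 is 357° at the outset, about 345° at the top and 360° at the finish. Does H6 meet the quinone oxygen along the way? At the top the distance H6···O1 is 2.2 Å; it is 3.2 Å at the outset and 3.4 Å at the finish.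

Barriers start from the starting form, as gas-phase electronic energy. The path requires a climb of 14.5 kcal/mol to the saddle point. One initial conformer lies behind the barrier. On the barrier the forecaster offered 16.0 kcal/mol, which is 1.5 kcal/mol too high. The potential mimics ωB97M-V in def2-TZVPD. End minus start comes to 0.2 kcal/mol, and the two count as level. Only one of the two ways over the top was followed.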